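How far does the barrier of this step depend on the kind of calculation, and what should I allow for on a next step of its class?

The reaction as drawn, `C[C:8](=[O:6])[C:7](C1CCC1)=[C:3]=[O:2].FC(F)(F)[CH:1]=[O:9]>>C[C:8]1=[C:7](C2CCC2)[C:3](=[O:2])[O:9][C@@H:1](C(F)(F)F)[O:6]1`, puts a methyl group on C8, a cyclobutyl ring on C7 and a trifluoromethyl group on C1. As drawn, from left to right, this step is a [4+2] cycloaddition of an alpha-oxoketene with a carbonyl compound to a 1,3-dioxin-4-one.

In the alpha-oxoketene `C[C:8](=[O:6])[C:7](=[C:3]=[O:2])C1CCC1`, C8 carries O6 as a ketone oxygen and is bonded to C7; C7 is doubly bonded to C3, and C3 is doubly bonded to O2. The atoms O6, C8, C7 and C3 stand in a row, with O6 at one end and C3 at the other. The aldehyde `[O:9]=[CH:1]C(F)(F)F` brings C1 and O9, joined by a double bond, and C1 also bears one hydrogen. Two bonds form: O6-C1 links one end of the row to the aldehyde carbon, and C3-O9 links the other end to the aldehyde oxygen. The trifluoromethyl group stands on the atom that takes up O6, and the methyl group on the carbon that holds O6 in the alpha-oxoketene. The cyclobutyl ring stands on C7, next to C3, the atom that takes up O9. C1-O9 drops to a single bond, O6-C8 drops to a single bond, C7-C3 drops to a single bond, and C8-C7 rises to a double bond. O2 remains on C3 in both drawings, doubly bonded. New in the product `C[C:8]1=[C:7](C2CCC2)[C:3](=[O:2])[O:9][C@@H:1](C(F)(F)F)[O:6]1` is a six-membered ring in which C1 bears O6, O9, its hydrogen and the trifluoromethyl group, and C1 is drawn with a defined configuration. C3 now bears O9 beside O2, as the carbonyl carbon of an ester.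

On geometries from B3LYP-D3(BJ)/def2-SVP throughout: electronic energies in the gas phase, with barriers from the complex of the two partners. The two molecules first bind to a complex that lies 8.9 kcal/mol below them at B3LYP-D3(BJ)/def2-SVP; from the separated molecules the saddle point stands at 0.6 kcal/mol: the barriers here count from the complex, where the climb starts. The depth of the complex is no sharp number here: in a double-zeta basis close partners borrow each other's basis functions, and that lowers both the complex and the transition state by a few kcal/mol against the separated molecules.

From B3LYP-D3(BJ)/def2-SVP to B3LYP-D3(BJ)/def2-TZVP this step's barrier goes from 9.5 kcal/mol to 9.8 kcal/mol: by +0.3 kcal/mol. The class's own record, 248 steps computed alike: a median move of +1.7 kcal/mol, eight of ten from +0.8 kcal/mol to +2.4 kcal/mol: this step lies under the lower end of that span. The barrier at B3LYP-D3(BJ)/def2-SVP with the class's median added came within 0.9 kcal/mol of the barrier at B3LYP-D3(BJ)/def2-TZVP in eight of ten or more of these steps: allow for as much on a next step of the class. For this step the sum is 11.2 kcal/mol and the barrier at B3LYP-D3(BJ)/def2-TZVP 9.8 kcal/mol: 1.4 kcal/mol apart, outside the allowance; taken as it is, the barrier at B3LYP-D3(BJ)/def2-SVP misses that at B3LYP-D3(BJ)/def2-TZVP by 0.3 kcal/mol; this step is one of the 248 steps counted.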